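The question: which bonds change in `CN1[CH2:8][CH:3]=[C:7](c2ccc([N+](=O)[O-])cc2)[CH2:1]1>>Cn1[cH:8][cH:3][c:7](-c2ccc([N+](=O)[O-])cc2)[cH:1]1.[H][H]`, and how high is the barrier of this step?

H8-H1 forms, H8-C8 breaks and C1-H1 breaks. C8-C3 rises to a double bond, C7-C1 rises to a double bond, and C3-C7 drops to a single bond. So two bonds break and one forms, while three ring bonds change their order.

The reactant `CN1[CH2:8][CH:3]=[C:7](c2ccc([N+](=O)[O-])cc2)[CH2:1]1` is a five-membered ring; going round it, one meets the nitrogen, C8, C3, C7 and C1. The nitrogen carries a methyl group. C8 and C1 are methylene carbons, each bonded to the nitrogen, and C8 holds H8 while C1 holds H1. C3 carries one hydrogen and stands double-bonded to C7. C7 carries a phenyl ring with a nitro group in the para position. C8 and C1 are not directly bonded: the nitrogen lies between them on one side, C3 and C7 on the other. H8 and H1 therefore start on separate carbons, and they leave as one molecule.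

Now count the bonds at each ring carbon. C8 begins with bonds to the nitrogen, to C3 and to two hydrogens. With H8 gone it has three neighbours, and C8-C3 rises to a double bond to give it a fourth bond. C1 begins with bonds to the nitrogen, to C7 and to two hydrogens. With H1 gone it has three neighbours too, and C7-C1 rises to a double bond. C3 and C7 each take on a new double bond on the outer side, so C3-C7 drops to a single bond. The ring as drawn holds one double bond in the reactant and two in the product. The products are the pyrrole `Cn1ccc(-c2ccc([N+](=O)[O-])cc2)c1` and dihydrogen, `[H][H]`. The methyl group, the phenyl ring and the nitro group keep their bonds as drawn.

No structure was relaxed in a solvent: each number there rests on single points at the gas-phase geometries and is set against the gas phase; energies are electronic, at B3LYP-D3(BJ)/def2-SVP, the barrier counted from the minimum at the reactant end of the path; 0.5 kcal/mol or less counts as about the same. For this step the calculation finds a barrier of 45.4 kcal/mol in the gas phase. For acetonitrile, the conductor-like model lowers the barrier by 1.1 kcal/mol; SMD lowers it by 0.9 kcal/mol. For toluene, the conductor-like model lowers the barrier by 0.6 kcal/mol; SMD lowers it by 0.3 kcal/mol: the second counts as about the same as in the gas phase. In the conductor-like model the barrier comes out about the same in acetonitrile and in toluene: 0.5 kcal/mol apart. The charges are IAO charges. The named atoms are the ring carbons C8, C3, C7 and C1 and the hydrogens H8 and H1: H8-C8 breaks, C1-H1 breaks, H8-H1 forms, C8-C3 rises to a double bond, C7-C1 rises to a double bond and C3-C7 drops to a single bond. The named atoms bear 0.22 e less charge, whatever its sign, at the transition state than at the reactant end of the path. Of every 100 steps computed alike whose named atoms bear over 0.10 e less charge, signs aside, at the transition state, acetonitrile in the conductor-like model lowers the barrier in 31, leaves it about the same in 36 and raises it in 33: this step is one of the 31 with the lower barrier; in SMD acetonitrile lowers this step's barrier.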